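In `C[N:8](C)[C:6](C)(C)C.C[CH:4]=[O:2]>>C[C@H:4]([O:2][C:6](C)(C)C)[N:8](C)C` the bonds to be made are N8-C4 and C6-O2, and the bond to be broken is C6-N8. A class means here the same pattern of bonds that form, break or change their order, between the same elements; its members are steps of two public data sets, computed anew. The left side holds two neutral molecules. One is a tertiary amine, `C[N:8](C)[C:6](C)(C)C`: its nitrogen, N8, carries two methyl groups and a tert-butyl group, and C6 is the quaternary carbon of that tert-butyl group, bonded to N8 and to three methyl groups. The other is acetaldehyde, `C[CH:4]=[O:2]`: C4 is its carbonyl carbon, carrying one methyl group and one hydrogen besides its double bond to O2, and O2 is bonded to C4 alone. The amine contributes N8 and C6 to the reacting atoms, the aldehyde C4 and O2. C6-N8 breaks, so the tert-butyl group leaves the nitrogen. C6-O2 forms, so that same group ends on the oxygen. N8-C4 forms, so the nitrogen with its two methyl groups ends on the carbonyl carbon. C4-O2 drops to a single bond. The hydrogen on C4 stays there, and every methyl group stays on the atom that carries it on the left side. At the saddle point the reacting atoms form a ring of four atoms: N8, C4, O2 and C6. The product, `C[C@H:4]([O:2][C:6](C)(C)C)[N:8](C)C`, is one molecule with N8-C4 and C6-O2 as its new bonds: C4 now bears a methyl group, a hydrogen, O2 and N8, and it is drawn as a stereocentre of one configuration. Gas phase, electronic energies, barriers from the separated molecules; the geometries come from B3LYP-D3(BJ)/def2-SVP. -1.0 kcal/mol: by so much this step's barrier moves from M06-2X/def2-TZVP, 57.5 kcal/mol, to ωB97M-V/def2-TZVP, 56.5 kcal/mol. Of its class 121 steps are computed alike: for them that move has a median of -1.0 kcal/mol, and eight of ten lie between -2.4 kcal/mol and -0.1 kcal/mol: this step lies inside that span. A next step of this class computed alike: its barrier at M06-2X/def2-TZVP plus the class's median, give or take 1.4 kcal/mol, is what to expect at ωB97M-V/def2-TZVP: it held in eight of ten or more of these steps. For this step the sum is 56.5 kcal/mol and the barrier at ωB97M-V/def2-TZVP 56.5 kcal/mol: 0.0 kcal/mol apart, within the allowance; with nothing added the two barriers lie 1.0 kcal/mol apart; this step is itself among the 121 steps counted.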